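What happens to the atoms in `C[CH:8]([OH:4])[C:7](N)(O)[O:3]O>>C[CH:8]([O:3]O)[C:7](N)(O)[OH:4]`, and what does its barrier tell me about a further step of the same sort?

Let us read the drawing slowly, starting at the two carbons in the middle of the change. C8 bears a methyl group, one hydrogen and the hydroxyl oxygen O4. Its neighbour C7, at the end of the three-carbon chain, bears an amino group, a hydroxyl group and O3, the inner oxygen of a hydroperoxy group. This step is classed by the bonds that change in it: two carbon-oxygen bonds form and two carbon-oxygen bonds break; the other members are steps that start from one molecule, taken from two public data sets and computed anew, that share this pattern. The sorting looks at the changing bonds and at which of them share an atom, at nothing beyond in the molecule; the members hold up to 9 non-hydrogen atoms.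

Now take the bonds by their labels. The reactant is one neutral molecule, and the product is drawn neutral as well, with no formal charge on any atom. O3 is bonded to a further oxygen and O4 to hydrogen, so the two oxygens that take part are of different kinds as drawn. C7-O3 breaks and C8-O4 breaks. C7-O4 forms and C8-O3 forms, in the same step, and the two oxygens trade their carbons. At the saddle point the reacting atoms C7, C8, O3 and O4 form a ring of four atoms. New in the product `C[CH:8]([O:3]O)[C:7](N)(O)[OH:4]` are these two bonds: C8 now bears the hydroperoxy group through O3, and C7 bears O4 as a second hydroxyl group beside the amino group.

The two barriers are taken from the minimum at the reactant end of the path; one level serves throughout, B3LYP-D3(BJ)/def2-SVP, for geometries and harmonic frequencies too; free energies are for an ideal gas at 1 atm, 298.15 K; in this class one molecule passes through the saddle point. From electronic to Gibbs free energy a barrier adds three changes: zero-point energy, thermal enthalpy, and entropy times minus the temperature. -3.2 kcal/mol: that is the correction of this step, whose barrier is 69.2 kcal/mol in electronic energy and 66.0 kcal/mol in free energy. A lone molecule gives up neither its translation nor much of its rotation on the way up, so the entropy term stays small: -0.4 kcal/mol. Counted over 127 of the class's steps, the correction has a median of -3.5 kcal/mol; the middle four fifths reach from -4.9 kcal/mol to -2.6 kcal/mol; the step told here lies inside that range. With 3.5 kcal/mol taken off, the electronic barrier met the barrier in free energy within 1.4 kcal/mol in at least four of five counted steps; the same serves for a further step of the class. The rule's answer for this step is 65.7 kcal/mol, the calculated barrier 66.0 kcal/mol; they part by 0.3 kcal/mol: inside the margin.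

How often such an estimate holds was counted on some computed cases of the class; for further cases it may hold less often.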